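Let us begin with what the forecaster could see, and what not. It saw the two drawn molecules, the list of bonds that change, and the method that the calculation uses. It saw no energy, no length and no bond order. You are in the same position for the next few minutes, so look at the drawing with me.

To fix the names, partner A is `[NH2:9][CH:5](O)O`, which bears C5, H9, H5 and N9, and partner B is `[CH2:1]=[N:8]N`, which bears C1 and N8. In partner A, the carbon C5 carries two hydroxyl groups, the hydrogen H5 and the nitrogen N9, and N9 in turn carries H9. In partner B, the methylene carbon C1 is doubly bonded to N8, and N8 carries an amino group. What has to happen? C5-H5 breaks and H5-C1 forms. N9-H9 breaks and H9-N8 forms. Two hydrogens cross from one molecule to the other. Count the reacting atoms around: C5, H5, C1, N8, H9, N9. That is a ring of six atoms.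

How did the forecaster go on from there? The forecaster pictured H5 moving to C1 in the manner of a hydride and H9 moving to N8 as a proton. It reasoned that the lone pairs of the three heteroatoms on C5 should make the donor carbon willing to let H5 go. The forecaster thought N8 fairly basic because of the amino group next to it, so that taking up the proton should be easy. It thought C1 only moderately electrophilic, so the hydride part was expected to be the harder one. The barrier, the forecaster argued, would be set mostly by that hydride part, and the cyclic arrangement would reduce the cost. For the geometry, the forecaster expected the new bond to C1 to be still long at the saddle point, since it pictured hydride transfer between carbons as passing through a stretched, symmetric arrangement. The bond from N9 to H9 should already be stretched, with the proton part somewhat ahead but not complete. An energy release on one hand and much bond reorganisation on both sides on the other led the forecaster to expect a central transition state.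

Now the calculation, and geometry comes before energy. Where is H5 at the saddle point? The calculation gives H5-C1 at 1.30 Å at the transition state, against H5-C1 at 1.11 Å at the product end of the path. On this length, the blind forecast of 1.42 Å for H5-C1 at the transition state is 0.12 Å longer than the calculated value and counts as a hit. The bond that H5 is leaving stands as C5-H5 at 1.47 Å.

And where is H9? The calculation puts N9-H9 at 1.20 Å, coming from N9-H9 at 1.03 Å at the reactant end of the path. On this length, the blind forecast of 1.22 Å for N9-H9 at the transition state is 0.02 Å longer than the calculated value and counts as a hit. On the other side of H9 you find H9-N8 at 1.39 Å.

How high does the system have to climb to reach this ring? A word on conventions is needed here: the level is ωB97M-V/def2-TZVP//B3LYP-D3(BJ)/def2-SVP in the gas phase and the energies are given in electronic energy, unless something else is named; a barrier is counted from the separated molecules. The calculation gives a 43.7 kcal/mol barrier in electronic energy above the separated molecules at ωB97M-V/def2-TZVP//B3LYP-D3(BJ)/def2-SVP in the gas phase. On the barrier, the blind forecast of 27.0 kcal/mol for the barrier in electronic energy above the separated molecules at ωB97M-V/def2-TZVP//B3LYP-D3(BJ)/def2-SVP in the gas phase lies 16.7 kcal/mol under the calculated value.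

One question remains: how far along is the whole rearrangement at the saddle point? Lengths are an awkward yardstick for that, and bond orders serve you here; the charges are IAO charges and the bond orders are of Wiberg's kind, in the IAO basis, at B3LYP-D3(BJ)/def2-SVP. For the hydrogen that goes from carbon to carbon, C5-H5 has covered 61% of the way to its product bond order at the transition state, and H5-C1 has covered 59% of the way to its product bond order. For the hydrogen that goes from nitrogen to nitrogen, N9-H9 has covered 37% of the way to its product bond order, and H9-N8 has covered 37% of the way to its product bond order. By these bond orders the proton part lags behind the hydride part, so the forecaster's guess that it would be somewhat ahead does not hold. Over the ring as a whole, the four forming and breaking bonds have made 48% of their change in bond order on average. On the position of the saddle point, the blind forecast that the transition state would be central holds: this is a central transition state.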